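Start with what is drawn. The methyl member is `C[N:9]=[N+:6]=[N-:2].Clc1ccc([C:8]#[CH:4])cc1>>C[n:9]1[n:6][n:2][c:8](-c2ccc(Cl)cc2)[cH:4]1`. The vinyl member has the same alkyne and the same labels, with `C=C[N:9]=[N+:6]=[N-:2]` as its azide. Nothing else differs between the two reactions.

The group that changes sits on N9, at one end of the azide chain, and N9 is a reacting atom: N9-C4 forms. The vinyl group brings a carbon-carbon double bond straight onto that nitrogen, where the other member has a plain methyl group. At the other end of the chain stands N2, with nothing attached, and N2-C8 forms. N2 lies two bonds along the chain from N9, with N6 between them. On the alkyne, C4 carries its hydrogen and C8 carries the chlorophenyl ring. The triple bond between C4 and C8 ends up inside the product `Cn1cc(-c2ccc(Cl)cc2)nn1`, a triazole, which is a ring of five atoms.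

What does the swap on N9 do to the barrier? Which of the new bonds responds: N9-C4, which carries the change, or N2-C8, at the other end of the chain? And where does each reaction end?

Unless something else is named, barriers are counted from the separated molecules and given in electronic energy, in the gas phase, at ωB97M-V/def2-TZVP//B3LYP-D3(BJ)/def2-SVP. On the barrier itself, going from the methyl member to the vinyl member raises the barrier in electronic energy above the separated molecules at ωB97M-V/def2-TZVP//B3LYP-D3(BJ)/def2-SVP in the gas phase by 1.2 kcal/mol, from 20.2 kcal/mol to 21.4 kcal/mol.

Now to the transition state of each member, where the reacting atoms form a ring of five atoms. Bond orders are Wiberg bond orders in the IAO basis and charges are IAO charges, at B3LYP-D3(BJ)/def2-SVP. The group that changes stands on N9. The bond to measure next is N9-C4. The methyl member shows an N9-C4 distance of 2.14 Å at the transition state of the methyl member, and the vinyl member has an N9-C4 distance of 2.17 Å at the transition state of the vinyl member. Then the other end of the chain, where N2 meets C8: N2-C8 at the transition state of the vinyl member, 2.22 Å, is shorter than that bond at the transition state of the methyl member, 2.27 Å.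

How do the two new bonds stand against each other inside one member? At the transition state of the methyl member, N9-C4 and N2-C8 are about equally far along, and N9-C4 and N2-C8 are about equally far along at the transition state of the vinyl member. And where on the path does this point sit? The transition state is early in both members.

Next come the charges, atom by atom. At the nitrogen that bears the group, the charge on N9 at the transition state of the vinyl member, -0.16 e, is more positive than that at the transition state of the methyl member, -0.19 e. At the other end of the chain, the charge on N2 at the transition state of the methyl member, -0.17 e, is more negative than that at the transition state of the vinyl member, -0.14 e. On the alkyne carbons, the two members are about the same in the charge on C4 and the charge on C8, all at the transition state.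

Where does the step end? Both members close the same triazole ring, with their group still on N9. The reaction energy in electronic energy between the separate, relaxed molecules of the two sides at ωB97M-V/def2-TZVP//B3LYP-D3(BJ)/def2-SVP in the gas phase for the vinyl member, -73.0 kcal/mol, is higher than that for the methyl member, -76.2 kcal/mol.

One last look at the barriers: the barrier in electronic energy above the separated molecules at B3LYP-D3(BJ)/def2-SVP in the gas phase for the methyl member, 14.8 kcal/mol, and that for the vinyl member, 15.2 kcal/mol, are about the same.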